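`C[Si](C)(C)C[C:8]1=[CH:4][CH:9]=[CH:1][C@H:3]1[SiH3:2]>>C[Si](C)(C)C[C:8]1([SiH3:2])[CH:4]=[CH:9][CH:1]=[CH:3]1`

`F[C:8]1=[CH:4][CH:9]=[CH:1][C@H:3]1[SiH3:2]>>F[C:8]1([SiH3:2])[CH:4]=[CH:9][CH:1]=[CH:3]1`

The pair shown is made of two reactions of a single class: from left to right as drawn, a [1,5]-sigmatropic shift of a silyl group around a cyclopentadiene ring each time.

The (trimethylsilyl)methyl member and the fluoro member have the same five-membered carbon ring and the same silyl group on both sides of the arrow. On the left-hand side of each reaction stands a cyclopentadiene with silicon Si2 bonded to C3, the one ring carbon that has no double bond. On the right-hand side stands a cyclopentadiene in which C8 is that ring carbon. The right-hand side has the new bond Si2-C8, and Si2-C3 is gone. Within the ring, C8-C4 drops to a single bond and C9-C1 drops to a single bond, while C3-C1 rises to a double bond and C4-C9 rises to a double bond. The one group that is changed stands on C8: in the (trimethylsilyl)methyl member it is the (trimethylsilyl)methyl group, attached through its methylene carbon, and in the fluoro member it is a fluorine atom. On the left-hand side, that group is on a ring carbon next to C3, the carbon bearing the silyl group. On the right-hand side, it shares C8 with the silyl group, so it stands on the very atom that has gained silicon.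

The reaction energies compared are electronic ones, for the gas phase; which member has the lower, that is the more negative, reaction energy is said only for differences above 1.0 kcal/mol; reactants and products keep the structures optimised at B3LYP-D3(BJ)/def2-SVP, at whichever level their energy is computed; both reaction energies are defined alike: the difference between the reactant and the product, each at its lowest located minimum, with the left-hand side subtracted.

For the reaction energy at M06-2X/def2-TZVP the calculation returns 4.4 kcal/mol for the (trimethylsilyl)methyl member and 8.9 kcal/mol for the fluoro member, so that the (trimethylsilyl)methyl member lies 4.5 kcal/mol lower.

Taken at ωB97M-V/def2-TZVP, the reaction energy is 4.3 kcal/mol in the (trimethylsilyl)methyl member's case and 8.4 kcal/mol in the fluoro member's; the (trimethylsilyl)methyl member's reaction energy is the lower of the two, by 4.1 kcal/mol.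

The fluoro member's reaction energy less the (trimethylsilyl)methyl member's equals the energy of an exchange on paper, in which the fluoro member's reaction runs forwards and the (trimethylsilyl)methyl member's backwards.

Between M06-2X/def2-TZVP and ωB97M-V/def2-TZVP the shifts in reaction energy are -0.1 kcal/mol for the (trimethylsilyl)methyl member, -0.5 kcal/mol for the fluoro member; the difference between the two changes by 0.4 kcal/mol, from +4.5 kcal/mol to +4.1 kcal/mol.

For 132 pairs from 107 reactions of the class, by size, reaction energies shift by 0.4 kcal/mol in the median and differences change by 0.3 kcal/mol; eight in ten differences change by no more than 0.6 kcal/mol; a lower member can be named at M06-2X/def2-TZVP in 114 pairs: at ωB97M-V/def2-TZVP the same member is lower in 111, the other in none, and the call is too close in 3; that count includes this pair.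

If a further pair from the class is to be judged, take the difference as it stands at M06-2X/def2-TZVP and use that value at ωB97M-V/def2-TZVP: eight pairs out of ten stay within 0.6 kcal/mol; the lower member stays the lower in 111 of 114 pairs that can be ranked; the 0.3 kcal/mol of a difference compares with 0.4 kcal/mol for a reaction energy on its own: larger, though not double; the counts compare one setting with the other and give no verdict on either level.

This pair's own difference changes by 0.4 kcal/mol between the two settings, within the rule's 0.6 kcal/mol; and the (trimethylsilyl)methyl member keeps the lower reaction energy from M06-2X/def2-TZVP to ωB97M-V/def2-TZVP.

How often such an estimate holds was counted on some computed cases of the class; for further cases it may hold less often.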